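Drawn with its labels, the step is `C[Se@:3]([CH2:4][C:8](c1ccc([N+](=O)[O-])cc1)=[CH2:7])=[O:2]>>C[Se:3][O:2][CH2:7][C:8](c1ccc([N+](=O)[O-])cc1)=[CH2:4]`. On the left, Se3 carries three groups: a methyl group, the doubly bonded oxygen O2 and the methylene carbon C4. C4 is joined to C8, and C8 bears a benzene ring with a nitro group at the para position. C8 is the middle carbon of a chain of three, C4, C8 and C7, with the double bond drawn from C8 to the terminal methylene carbon C7. The substituted ring stays on C8 on both sides of the arrow, and the methyl group stays on Se3.

On the right, O2 stands between Se3 and C7, so selenium holds only the methyl group and O2. C4 is now the terminal methylene carbon, doubly bonded to C8, and C7 is the methylene carbon attached to oxygen. Read side by side, the two drawings show that C7-O2 forms and C4-Se3 breaks. C8-C4 rises to a double bond, C7-C8 drops to a single bond, and Se3-O2 drops to a single bond. As drawn, from left to right, this step is a [2,3]-sigmatropic rearrangement of an allylic sulfoxide or selenoxide (the Mislow-Evans type). The reacting atoms O2, Se3, C4, C8 and C7 form a ring of five atoms at the transition state.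

The path runs in one stage. The two bonds to follow along it are C7-O2 and C4-Se3. Unless something else is named, an energy here is an electronic energy at B3LYP-D3(BJ)/def2-SVP in the gas phase and a barrier is counted from the minimum at the reactant end of the path. Charges are IAO charges and bond orders are Wiberg bond orders in the IAO basis. What lengths and bond orders do C7-O2 and C4-Se3 have partway up the path? At 24% of the stretch of the path in which the bonds change, the electronic energy at B3LYP-D3(BJ)/def2-SVP in the gas phase is 5.5 kcal/mol above the minimum at the reactant end of the path, with C7-O2 at 2.31 Å (bond order 0.19), C4-Se3 at 2.30 Å (0.60).

Where on the path does the transition state lie? The transition state comes at 39% of the stretch of the path in which the bonds change.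

Is that transition state early or late? Early or late is judged here by the bond orders: on average the two forming and breaking bonds have come 37% of their way at the transition state (early under 40%, late over 60%), which makes it early; the place on the way, in per cent of the stretch, is a second measure.

How high does the transition state stand above the reactant? The calculation finds a barrier that comes to 7.1 kcal/mol above the minimum at the reactant end of the path, in electronic energy at B3LYP-D3(BJ)/def2-SVP in the gas phase. Beside it stands a barrier that comes to 14.4 kcal/mol above the minimum at the reactant end of the path, in electronic energy at ωB97M-V/def2-TZVP//B3LYP-D3(BJ)/def2-SVP in the gas phase.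

What do C7-O2 and C4-Se3 show on the other side of the transition state? At 97% of the stretch of the path in which the bonds change, the electronic energy at B3LYP-D3(BJ)/def2-SVP in the gas phase is 12.0 kcal/mol below the minimum at the reactant end of the path, with C7-O2 at 1.45 Å (bond order 0.92), C4-Se3 at 2.94 Å (0.06). The path goes on beyond the point at 97% of that stretch: the energy there is still 7.6 kcal/mol above the minimum at the product end of the path. The calculation gives a reaction energy of -19.6 kcal/mol between the minima at the two ends of the path, in electronic energy at B3LYP-D3(BJ)/def2-SVP in the gas phase.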